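At the reactant end of the path stand two separate molecules, and the whole step as drawn is `CC(C)C[C:1]#[N+:7][S-:3].CS[CH:6]=[CH2:8]>>CS[C@@H:6]1[S:3][N:7]=[C:1](CC(C)C)[CH2:8]1`. The step drawn here, read from left to right, is a 1,3-dipolar cycloaddition of a nitrile sulfide to an alkene.

The nitrile sulfide `CC(C)C[C:1]#[N+:7][S-:3]` carries an isobutyl group on C1. C1 is joined to N7 by a triple bond, N7 bears a formal positive charge, and S3, bonded to N7, bears a formal negative charge. The alkene `[CH2:8]=[CH:6]SC` has its double bond between C6 and C8. C6 carries a methylthio group, and C8 is a methylene end.

The drawing on the right shows what must change. C1 and C8 are joined in the new bond C1-C8, and S3 and C6 in the new bond S3-C6. C1-N7 is drawn triple on the left and double on the right. C8-C6 drops to a single bond. The product `CS[C@H:6]1[CH2:8][C:1](CC(C)C)=[N:7][S:3]1` holds a five-membered ring. In that ring the methylthio group stands on C6 and the isobutyl group on C1.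

Two conventions hold for everything below. Unless something else is named, an energy here is an electronic energy at B3LYP-D3(BJ)/def2-SVP in the gas phase, and a barrier is counted from the complex of the two partners. By bond order is meant the Wiberg bond order in the IAO basis. Along the path the bonds change in one stage.

The drawings fix the two ends of the path and leave the stretch between them open. How high is the barrier? How do the new bonds stand at a point past the transition state, and what energy separates the two ends? And, to begin with, where does the transition state lie? The transition state comes at 27% of the stretch of the path in which the bonds change. Judged by how far the bond changes have come, the transition state is early. The atoms to look at there are C1 and C8, then S3 and C6. 26% into the stretch of the path in which the bonds change, the electronic energy at B3LYP-D3(BJ)/def2-SVP in the gas phase stands at 11.7 kcal/mol above the complex of the two partners; C1-C8 is 2.17 Å long (bond order 0.31), S3-C6 is 2.98 Å long (0.19).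

How high is the barrier? In the calculation the climb amounts to a barrier of 11.7 kcal/mol in electronic energy above the complex of the two partners at B3LYP-D3(BJ)/def2-SVP in the gas phase. Beside it stands a barrier of 16.0 kcal/mol in electronic energy above the complex of the two partners at ωB97M-V/def2-TZVP//B3LYP-D3(BJ)/def2-SVP in the gas phase.

How do C1-C8 and S3-C6 stand at a point past the transition state? 74% into the stretch of the path in which the bonds change, the electronic energy at B3LYP-D3(BJ)/def2-SVP in the gas phase stands at 12.1 kcal/mol below the complex of the two partners; C1-C8 is 1.56 Å long (bond order 0.93), S3-C6 is 2.45 Å long (0.67). At 74% of that stretch the path is not yet at its end: the energy there lies 21.0 kcal/mol above the minimum at the product end of the path. The calculation finds a reaction energy of -33.1 kcal/mol in electronic energy between the minima at the two ends of the path at B3LYP-D3(BJ)/def2-SVP in the gas phase. On the same geometries the more reliable ωB97M-V/def2-TZVP gives this step a reaction energy of -41.4 kcal/mol.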